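The forecaster saw the drawn structures, the list of bonds that change, the level and the medium; it saw no energy, no length and no bond order. The step as drawn is `[H]/N=[CH:5]\[C@@H:3](C)[C:7](=O)[NH:2]C>>C[CH:3]=[C:7]=O.[H]/N=[CH:5]\[NH:2]C`. In the reactant, C5 is an imine carbon, doubly bonded to a nitrogen that carries a hydrogen and singly bonded to C3. C3 bears a methyl group and the amide carbonyl carbon C7, and C7 is joined to N2, which carries a methyl group and a hydrogen. N2-C5 forms, C3-C5 and N2-C7 break, and C3-C7 rises to a double bond, which leaves a ketene and an amidine. The reacting atoms N2, C5, C3 and C7 form a ring of four atoms at the transition state.

The forecaster reasoned that a four-centre transposition of this kind should pay a price, because the forming and breaking bonds would have to lie in poorly overlapping geometries. It judged that the ketene would be of limited stability and that the conjugated amidine would recover some energy, though too little to carry the fragmentation downhill. The forecaster concluded that the step should be uphill and that the barrier should carry the price of the four-centre array. The forecaster reasoned that an uphill step should have a late transition state that resembles the products. The forecaster argued that the nitrogen lone pair could turn toward C5 only once the amide bond had given up its stiffness, and that this should stretch N2-C7 accordingly. It expected N2-C5 to stand short of its final amidine length at that point.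

The calculation can now be set beside this reasoning. Energies are given in electronic energy at M06-2X/def2-TZVP//B3LYP-D3(BJ)/def2-SVP in the gas phase, unless something else is named, and a barrier is counted from the minimum at the reactant end of the path. For the step as a whole the calculation gives a reaction energy in electronic energy between the minima at the two ends of the path at M06-2X/def2-TZVP//B3LYP-D3(BJ)/def2-SVP in the gas phase that comes to 25.9 kcal/mol. For the saddle point itself, the barrier in electronic energy above the minimum at the reactant end of the path in the gas phase, always with the saddle point and the minima on both sides as optimised at B3LYP-D3(BJ)/def2-SVP, comes to 71.3 kcal/mol at B3LYP-D3(BJ)/def2-SVP, 74.5 kcal/mol at ωB97M-V/def2-TZVP and 73.4 kcal/mol at M06-2X/def2-TZVP. The blind forecast of 58.0 kcal/mol for the barrier in electronic energy above the minimum at the reactant end of the path at M06-2X/def2-TZVP//B3LYP-D3(BJ)/def2-SVP in the gas phase came out 15.4 kcal/mol too low.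

The geometry comes next. The new bond settles at N2-C5 at 1.37 Å at the product end of the path, and the optimised structure has N2-C5 at 1.71 Å at the transition state. The forecast of 1.85 Å for N2-C5 came out 0.14 Å too long, which counts as a hit. The amide bond starts from N2-C7 at 1.37 Å at the reactant end of the path and stands at N2-C7 at 1.54 Å at the transition state. The forecast of 1.95 Å for N2-C7 came out 0.41 Å too long. The remaining breaking bond has C3-C5 at 1.52 Å at the reactant end of the path and C3-C5 at 2.07 Å at the transition state.

How far has each bond come? Here bond orders are Wiberg bond orders in the IAO basis and charges are IAO charges, at B3LYP-D3(BJ)/def2-SVP. The ring atoms carry charges too, running from a charge of -0.33 e on N2 at the reactant end of the path to a charge of -0.22 e on N2 at the transition state. Across the ring stand a charge of -0.18 e on C3 at the reactant end of the path and a charge of -0.29 e on C3 at the transition state. The optimised structure carries an N2-C5 bond order of 0.62 and a C3-C5 bond order of 0.44. Beside these stand an N2-C7 bond order of 0.79 and a C3-C7 bond order of 1.20.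

Turning to the course of the step, the path runs in one stage. Of the bonds at C5, N2-C5 has made 52% of its change in bond order at the transition state, and C3-C5 has made 56% of its change in bond order. At the transition state, C3-C5 and N2-C5 are about equally far along. At the amide carbon, N2-C7 has made 35% of its change in bond order at the transition state, and along the path N2-C7 lags behind C3-C5. The three forming and breaking bonds have made 48% of their change in bond order on average at the transition state. As to the place of the saddle point on the path, the blind forecast that the transition state would be late does not hold: the saddle point is central.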